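`[H]/N=[CH:7]\[C:8](=[O:6])[CH2:9]C`

The carbonyl carbon C8 of the drawn reactant has two neighbours besides O6: on one side C7, an imine carbon that bears one hydrogen and is double-bonded to a nitrogen carrying a hydrogen, and on the other C9, a methylene carbon that carries a methyl group. The reaction as drawn is `[H]/N=[CH:7]\[C:8](=[O:6])[CH2:9]C>>[O+:6]#[C-:8].[H]/N=[CH:7]\[CH2:9]C`. The steps of one class all share one pattern of changing bonds between the same elements; in this step a carbon-carbon bond forms, two carbon-carbon bonds break and a carbon-oxygen double bond becomes a triple bond; the members are steps that start from one molecule, taken from two public data sets and computed anew. For the class it counts which bonds change and which of them share an atom, nothing else in the molecule; no member has more than 10 non-hydrogen atoms. The reactant, `[H]/N=[CH:7]\[C:8](=[O:6])[CH2:9]C`, is a ketone with an open chain of four carbons, and the step turns this one molecule into two. C9-C7 forms, joining the methylene carbon directly to the imine carbon. C9-C8 breaks and C8-C7 breaks, which takes C8 out of the chain with O6 attached. C8-O6 rises to a triple bond, and the pair becomes carbon monoxide, `[C-:8]#[O+:6]`, drawn with a formal negative charge on C8 and a formal positive charge on O6. The other product, `[H]/N=[CH:7]\[CH2:9]C`, is an imine with an open chain of three carbons, in which C7 now bears C9. At the saddle point three of the four labelled atoms, C7, C8 and C9, form a ring, and O6 lies outside it. Gas phase, electronic energies, barriers from the minimum at the reactant end of the path; the geometries come from B3LYP-D3(BJ)/def2-SVP. 76.5 kcal/mol at M06-2X/def2-TZVP, 78.1 kcal/mol at ωB97M-V/def2-TZVP: this step's barrier moves by +1.6 kcal/mol between the two. Its class, 37 steps computed alike, has a median of +1.3 kcal/mol for that change, with eight of ten from 0.0 kcal/mol to +2.0 kcal/mol: this step lies inside that span. The barrier at ωB97M-V/def2-TZVP of a next step computed alike is estimated by its barrier at M06-2X/def2-TZVP with the class's median added, give or take 1.3 kcal/mol: the sum lay that near in eight of ten or more of the steps counted. With nothing added this step's barrier at M06-2X/def2-TZVP lies 1.6 kcal/mol from the one at ωB97M-V/def2-TZVP; the class's median brings it to 77.8 kcal/mol, which is 0.3 kcal/mol off: within the allowance. This step is itself among the 37 steps counted.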